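`[H]/N=[C:2](\OC)[NH:4][CH:6]=[O:1]`

How far does the barrier of this step depend on the kind of calculation, and what is to be allowed for on a next step of its class? As drawn, C2 carries a methoxy group and an imino group with its hydrogen, and its third neighbour, N4, bears a hydrogen and a formyl group made up of C6, its hydrogen and the doubly bonded O1: `[H]/N=[C:2](\OC)[NH:4][CH:6]=[O:1]>>[H]/N=[C:2](\OC)[O:1]/[CH:6]=[N:4]/[H]`. In this step a carbon-oxygen bond forms, a carbon-nitrogen bond breaks, a carbon-nitrogen single bond becomes a double bond and a carbon-oxygen double bond becomes a single bond; the steps of its class, steps that start from one molecule, taken from two public data sets and computed anew, all share this pattern of bonds between the same elements. The sorting looks at the changing bonds and at which of them share an atom, at nothing beyond in the molecule; the members hold up to 10 non-hydrogen atoms. The reactant is one open chain in which N4 links C2 to C6, while O1 is a terminal atom on C6. All three neighbours of C2 are atoms other than carbon, and C6 has O1 and N4 besides its hydrogen. No atom of either structure carries a formal charge. C2 and O1 are unbonded in the reactant, and C2-O1 forms between them. C2-N4 breaks in the same step. N4-C6 rises to a double bond, and C6-O1 drops to a single bond. At the saddle point, C2, O1, C6 and N4 form a ring of four atoms. New in the product is the oxygen link: O1 joins C2 to C6, and N4, with its hydrogen, is now the terminal imino nitrogen on C6. Both barriers are electronic energies in the gas phase, counted from the minimum at the reactant end of the path, on geometries from B3LYP-D3(BJ)/def2-SVP. This step's barrier is 56.5 kcal/mol at B3LYP-D3(BJ)/def2-SVP and 55.2 kcal/mol at ωB97M-V/def2-TZVP: it moves by -1.3 kcal/mol. That move has a median of -1.3 kcal/mol in its class (122 steps computed alike) and runs from -2.6 kcal/mol to +2.0 kcal/mol in eight of ten: this step lies inside that span. A median move of -1.3 kcal/mol is less than the scatter around it: the allowance counts for more than the median; what carries over to a next step computed alike is the barrier at B3LYP-D3(BJ)/def2-SVP plus the class's median, with an allowance of 3.3 kcal/mol, as an estimate of the barrier at ωB97M-V/def2-TZVP: in the class itself that held for eight of ten or more of the steps. For this step the sum of 56.5 kcal/mol and the median is 55.2 kcal/mol; the barrier at ωB97M-V/def2-TZVP is 55.2 kcal/mol, 0.0 kcal/mol away, within the allowance; without the median the distance is 1.3 kcal/mol. This step is itself among the 122 steps counted.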